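In `C[c:7]1[n:10][cH:9][cH:1][n:2][n:3]1.C[C:8](C(F)(F)F)=[CH2:5]>>C[C@@:7]12[N:10]=[CH:9][C@@H:1]([N:2]=[N:3]1)[C@:8](C)(C(F)(F)F)[CH2:5]2`, a methyl group sits on C7 of the ring and a hydrogen on C1, while the alkene carbon C8 bears a methyl group and a trifluoromethyl group, and the other alkene carbon, C5, is a methylene end. On the ring, C7 stands between N3 and N10, and C1 between N2 and C9.

The step drawn here, read from left to right, is a Diels-Alder reaction of an azine with an alkene.

What is each molecule? The left side holds a triazine, a six-membered ring of C7, N10, C9, C1, N2 and N3, and a disubstituted alkene. The right side holds one bridged bicycle: C7 and C1 are its bridgeheads, linked by three two-atom bridges, namely N3 and N2, N10 and C9, and C5 and C8.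

Which bonds are new? There are two: C7-C5 and C1-C8.

Which bonds are gone? No bonded pair of atoms parts; the double bond C5-C8 drops to a single bond. In the ring, C7-N3, N2-C1, C7-N10 and C9-C1 each drop to a single bond, while N3-N2 and N10-C9 each rise to a double bond.

What surrounds the reacting atoms on the product side? C8 carries four carbons and no hydrogen, C7 carries two carbons and two nitrogens, and C5 is a methylene link between C7 and C8.

Reaction energies are differences between the separate, relaxed molecules of the two sides; electronic energies in the gas phase are used throughout; one set of geometries, optimised at B3LYP-D3(BJ)/def2-SVP, serves both levels.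

This step's reaction energy reads -3.4 kcal/mol at B3LYP/def2-SVP and -14.1 kcal/mol at B3LYP-D3(BJ)/def2-SVP; the shift is -10.7 kcal/mol.

In this class, with 586 steps counted, the shift has its median at -10.4 kcal/mol; -12.3 kcal/mol to -8.6 kcal/mol holds eight of ten; this step, one of those counted, lies inside that span.

For a further step of this class, take 10.4 kcal/mol off its reaction energy at B3LYP/def2-SVP to estimate the one at B3LYP-D3(BJ)/def2-SVP, allowing 1.9 kcal/mol, that span's farthest reach from its median; what the margin covers is the shift's spread among the counted steps, not the error of either level.

Applied to this step, the rule turns -3.4 kcal/mol into -13.8 kcal/mol (less 10.4 kcal/mol), against -14.1 kcal/mol at B3LYP-D3(BJ)/def2-SVP, 0.3 kcal/mol away, inside the margin.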